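Let us start with what is drawn on the board, `C#[C:1]/[C:8](N)=[N:3]\[CH2:5][CH3:7]`. C8 sits in the middle and carries three things: an amino group, the ethynyl group through C1, and a double bond to N3. N3 in turn carries an ethyl group, with C5 as the methylene carbon and C7 as the methyl carbon, and H7 is one of the hydrogens on C7. The products are ethylene `C=C`, cyanamide `N#CN` and acetylene `C#C`.

Now we go round the chain H7, C7, C5, N3, C8, C1. C7-H7 breaks, C1-H7 forms, C5-N3 breaks, C8-C1 breaks. C5-C7 rises to a double bond, and C8-N3 rises to a triple bond. The reacting atoms form a ring of six at the transition state.

What would one say from the drawing alone? The forecaster reasoned that two sigma bonds have to weaken while a hydrogen leaves an unactivated methyl group, so it expected a barrier in the range of thermal cleavages of this ring type. It thought the amino group should help the cyanamide end and that the ethynyl carbon should accept a hydrogen readily. The forecaster pictured the hydrogen as the leading actor, because the methyl hydrogen would have to be loosened toward a distant C1, and it expected C7-H7 to stretch before C1-H7 is made. It expected the heavy-atom cleavages to come afterwards, so the path should run in two stages through one saddle. That saddle was expected to be central between the two ends.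

Now we walk the path. Two conventions go up on the board before any value does. For the energies, what follows is electronic energy at B3LYP-D3(BJ)/def2-SVP in the gas phase wherever nothing else is named, with each barrier counted from the minimum at the reactant end of the path. For the bonds, the bond orders are of Wiberg's kind, in the IAO basis.

We begin at the reactant end and look at how close H7 already stands to C1 and at the lengths of the three bonds that have to go: 2% into the stretch of the path in which the bonds change, the electronic energy at B3LYP-D3(BJ)/def2-SVP in the gas phase stands at 28.1 kcal/mol above the minimum at the reactant end of the path; C1-H7 is 1.86 Å long (bond order 0.06), C7-H7 is 1.09 Å long (0.90), C5-N3 is 1.62 Å long (0.96), C8-C1 is 1.49 Å long (1.01).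

Next we move to the top of the profile and look at the same four bonds, asking on which side H7 now sits and what is left between N3 and C5 and between C8 and C1: 52% into that stretch the energy stands at 85.4 kcal/mol; C1-H7 is 1.16 Å long (bond order 0.72), C7-H7 is 1.66 Å long (0.19), C5-N3 is 2.12 Å long (0.35), C8-C1 is 1.81 Å long (0.54).

Where is that on the path? As we read it off, the transition state lies at 52% of the stretch of the path in which the bonds change. On the character of that saddle, the blind forecast that the transition state would be central does not hold: judged by how far the bond changes have come, the transition state is late.

Do the four bonds change as one group? For the hydrogen and the ethynyl carbon's old bond, along the path C1-H7 changes before C8-C1. The other side of the hydrogen transfer reads alike: along the path C7-H7 changes before C8-C1. The two bonds to H7 can be located individually: C7-H7 reaches half of its change at 36% of the stretch of the path in which the bonds change, and C1-H7 reaches half of its change at 37% of that stretch. Between these two, the blind forecast that C7-H7 would change before C1-H7 along the path stays open: the calculation does not settle it. The forecast that the path would run in two stages does not hold: the path runs in one stage.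

That leaves the height. The path's own top corresponds to a barrier of 85.4 kcal/mol in electronic energy above the minimum at the reactant end of the path at B3LYP-D3(BJ)/def2-SVP in the gas phase. A single-point energy on the same geometries yields a barrier of 93.7 kcal/mol in electronic energy above the minimum at the reactant end of the path at ωB97M-V/def2-TZVP//B3LYP-D3(BJ)/def2-SVP in the gas phase. As for the height, the blind forecast of 50.0 kcal/mol for the barrier in electronic energy above the minimum at the reactant end of the path at B3LYP-D3(BJ)/def2-SVP in the gas phase lies 35.4 kcal/mol under the calculated value.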